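`CC(=O)c1ccc(/[CH:8]=[CH:2]/[CH2:1][SiH2:6]C)cc1>>CC(=O)c1ccc([C@H:8]([SiH2:6]C)[CH:2]=[CH2:1])cc1`

`COc1ccc(/[CH:8]=[CH:2]/[CH2:1][SiH2:6]C)cc1>>COc1ccc([C@H:8]([CH:2]=[CH2:1])[SiH2:6]C)cc1`

Read from left to right, both reactions drawn here are of one class: each is a 1,3-silyl shift of an allylsilane.

The one change between the two structures is the aryl group on C8: the 4-acetylphenyl member carries a benzene ring with an acetyl group at the ring position opposite the attachment to C8, and the 4-methoxyphenyl member has a methoxy group in that spot. Everything else is identical. Each reactant has a silyl group, Si6 bearing one methyl and two hydrogens, sitting on the methylene carbon C1. C1 is bonded to C2, C2 is double-bonded to C8, and C8 bears the aryl ring directly. In both reactions Si6-C8 forms and Si6-C1 breaks, so the silicon changes ends of the three-carbon unit. C1-C2 rises to a double bond and C2-C8 drops to a single bond. Worth keeping straight: the varied aryl group stands on C8, an atom that gains a bond, while the acetyl or methoxy substituent itself sits further off, out on the ring. Each product has a terminal vinyl group, C2 double-bonded to C1, on C8, and C8 now carries the silyl group, the aryl ring and one hydrogen.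

Every barrier below is an electronic energy at B3LYP-D3(BJ)/def2-SVP; for either member a barrier is the height above the reactant at its lowest located minimum; no structure is optimised anew in the solvent model: the geometries are the gas-phase ones; no lower barrier is named where the two lie within 1.0 kcal/mol.

For the 4-acetylphenyl member the barrier in the gas phase is 46.4 kcal/mol, for the 4-methoxyphenyl member it is 50.1 kcal/mol; the gap is 3.7 kcal/mol, and the lower barrier is the 4-acetylphenyl member's.

In a conductor-like polarizable continuum model of toluene the calculation gives 45.6 kcal/mol for the 4-acetylphenyl member and 49.5 kcal/mol for the 4-methoxyphenyl member: the 4-acetylphenyl member has the lower barrier, by 3.9 kcal/mol.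

The 4-acetylphenyl member's barrier moves by -0.8 kcal/mol from the gas phase to the conductor-like model of toluene, the 4-methoxyphenyl member's by -0.6 kcal/mol: the gap (the 4-methoxyphenyl member's barrier less the 4-acetylphenyl member's) goes from +3.7 kcal/mol to +3.9 kcal/mol and so moves by 0.2 kcal/mol.

Over 257 counted pairs, made of 198 reactions of this class, barriers move by 0.6 kcal/mol in the median, gaps by 0.2 kcal/mol, each taken without its sign; in eight of ten pairs the gap moves by 0.5 kcal/mol at most; among the 166 pairs with a called gap in the gas phase the order is the same in the conductor-like model of toluene for 162, the other way round for none and too close to call for 4; this pair is one of those counted.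

When a further pair of the class is taken up, what the gap is in the gas phase serves as the estimate in the conductor-like model of toluene, and eight of ten stay within 0.5 kcal/mol of that; the barriers themselves move at least twice as far: 0.6 kcal/mol in the median against 0.2 kcal/mol; the 0.5 kcal/mol comes from the spread of the gaps' moves and says nothing of the error of the continuum model.

Worked on this pair: a move of 0.2 kcal/mol, within the allowance of 0.5 kcal/mol; and the order stands: the lower barrier is the 4-acetylphenyl member's in the gas phase and in the conductor-like model of toluene.

How often such an estimate holds was counted on some computed cases of the class; for further cases it may hold less often.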